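Problem. For the rearrangement `C[C:9](=[C:6]=O)[C@@H:4](O)[C:5](C)(C)C>>C/[C:9]([C:6](=O)[C:5](C)(C)C)=[CH:4]/O`, how high is the barrier and what is the reaction energy? On the convention of the answer: what follows is electronic energy at B3LYP-D3/TZVP in the gas phase wherever nothing else is named, with each barrier counted from the reactant as the data set optimised it on its own. Bond orders and charges are ours, at B3LYP-D3(BJ)/def2-SVP on the geometries of the RGD1 data set; the energies are that set's own, at B3LYP-D3/TZVP; the set assigned the saddle point to this reaction with a trained classifier, and it reports no path followed from it at a DFT level. The data set lists this step in the opposite direction: the side told here as the reactant is the one that it lists as the product, and the barrier told here is counted from the data set's own energies of the saddle point and of that side.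

Solution. Read the reactant `C[C:9](=[C:6]=O)[C@@H:4](O)[C:5](C)(C)C`. C9 carries a methyl group, a double bond to C6 and a single bond to C4. C6 is the middle carbon of a ketene unit, doubly bonded to C9 on one side and to oxygen on the other. C4 bears a hydroxyl group, a hydrogen and the tert-butyl group, whose quaternary carbon is C5.

Now read the product `C/[C:9]([C:6](=O)[C:5](C)(C)C)=[CH:4]/O`. The tert-butyl group sits on C6, which is a ketone carbon here. C4 keeps its hydroxyl group and its hydrogen and is doubly bonded to C9. The atoms are the same on both sides and the product is one molecule, so this is an isomerisation in which a whole alkyl group changes its place.

Which bonds change? Setting the two pictures side by side gives four. C5-C4 breaks. C5-C6 forms. C6-C9 drops to a single bond. C9-C4 rises to a double bond. The hydroxyl group, the methyl group on C9 and the carbonyl oxygen keep their partners.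

What kind of transition state does this ask for? C5 gives up C4 and takes C6, and these two atoms are joined through C9. The reacting atoms C5, C4, C9 and C6 thus form a ring of four atoms at the saddle point, with the tert-butyl carbon held between its old and its new partner.

How does C5 stand between the two carbons there? The calculation gives 2.48 Å for C5-C4 and 2.19 Å for C5-C6 at the transition state. For the bond orders a convention is needed: the charges are IAO charges and the bond orders are of Wiberg's kind, in the IAO basis, at B3LYP-D3(BJ)/def2-SVP on the data set's geometries. At the saddle point the calculation finds C5-C4 with a bond order of 0.26 at the transition state and C5-C6 with a bond order of 0.40. On the share of its change that each has made: C5-C4 has made 73% of its change in bond order, and C5-C6 has made 43% of its change in bond order. Where does that place the saddle point between the two sides? For the two bonds to C5, on average the two forming and breaking bonds stand at 58% of their change in bond order, and the transition state is central.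

What has become of the three-carbon backbone? The calculation gives C6-C9 with a bond order of 1.45 at the transition state and C9-C4 with a bond order of 1.16.

Does the shifting carbon carry charge? The calculation puts -0.05 e on C5, beside 0.33 e on C6 and 0.22 e on C4.

How high is the barrier for a carbon group held in a four-membered ring of this kind? The calculation gives a barrier of 74.4 kcal/mol in electronic energy at B3LYP-D3/TZVP in the gas phase (above the reactant as the data set optimised it on its own).

How do the two sides compare in energy, a ketene with an alcohol carbon against a ketone with an enol? The calculation gives a reaction energy in electronic energy at B3LYP-D3/TZVP in the gas phase (between the molecules of the two sides, each as the data set optimised it on its own) that comes to -15.6 kcal/mol. For the way back the calculation gives a reverse barrier of 90.0 kcal/mol in electronic energy at B3LYP-D3/TZVP in the gas phase (above the product as the data set optimised it on its own).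

The answer: a barrier of 74.4 kcal/mol in electronic energy at B3LYP-D3/TZVP in the gas phase (above the reactant as the data set optimised it on its own); a reaction energy of -15.6 kcal/mol in electronic energy at B3LYP-D3/TZVP in the gas phase (between the molecules of the two sides, each as the data set optimised it on its own).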